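Start with the groups on the reacting atoms in `COC(OC)[CH2:4][C:3]Cl>>COC(OC)/[CH:4]=[CH:3]\Cl`: C3 carries a chlorine and is bonded otherwise only to C4, while C4 carries H4, a second hydrogen and a carbon with two methoxy groups.

The step drawn here, read from left to right, is a 1,2-shift of hydrogen in a singlet carbene.

Reading across the arrow, H4-C3 forms, H4-C4 breaks, and C4-C3 rises to a double bond. The chlorine stays on C3, and the carbon with the two methoxy groups stays on C4. That leaves a short list of things to ask. How stretched are the two bonds to H4 while the hydrogen is in transit? How far has each bond changed by then? Does charge shift between the two carbons as the hydrogen crosses? And how high is the climb for a hydrogen moving between neighbouring carbons?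

The two ends of the path have H4-C4 at 1.11 Å at the reactant end of the path and H4-C3 at 1.09 Å at the product end of the path. The saddle point, with a single imaginary frequency of 1167i cm-1, has 1.33 Å for H4-C3 and 1.30 Å for H4-C4 at the transition state.

By bond order is meant the Wiberg bond order in the IAO basis, by charge the IAO charge, at B3LYP-D3(BJ)/def2-SVP.

H4-C3 stands at 45% of its change in bond order at the transition state, and H4-C4 stands at 47% of its change in bond order. Between the two carbons, the saddle point shows C4-C3 with a bond order of 1.48. This is a central transition state, with a synchronicity of 0.97 at the transition state.

Now the charges, each start value beside its saddle-point value. For the carbon receiving the hydrogen, the calculation has -0.15 e on C3 at the reactant end of the path beside -0.27 e on C3 at the transition state. The carbon giving it up has -0.29 e on C4 at the reactant end of the path beside -0.15 e on C4 at the transition state. The travelling hydrogen has 0.19 e on H4 at the reactant end of the path beside 0.26 e on H4 at the transition state.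

The path has a single stage.

What does the crossing cost?

Energies are given in electronic energy at ωB97X-D/def2-SVP//B3LYP-D3(BJ)/def2-SVP in the gas phase, unless something else is named, and a barrier is counted from the minimum at the reactant end of the path.

The calculation puts the step at a barrier in electronic energy above the minimum at the reactant end of the path at ωB97X-D/def2-SVP//B3LYP-D3(BJ)/def2-SVP in the gas phase that comes to 11.3 kcal/mol. Where does it end? The path closes with a reaction energy in electronic energy between the minima at the two ends of the path at ωB97X-D/def2-SVP//B3LYP-D3(BJ)/def2-SVP in the gas phase that comes to -58.5 kcal/mol.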